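What barrier does the step `C[C:8](C)=[S+:7][O-:5].O=[N+]([O-])c1cccc([C:4]#[CH:9])c1>>C[C:8]1(C)[S:7][O:5][CH:9]=[C:4]1c1cccc([N+](=O)[O-])c1` have at each level of theory on one set of structures, and how far does each number differ from the value at the level of the geometry?

The ring of atoms in which the bonds change holds five atoms at the saddle point: C8, S7, O5, C9 and C4. The step drawn here, read from left to right, is a 1,3-dipolar cycloaddition of a sulfine (a thiocarbonyl oxide) to an alkyne. In the sulfine, C8 carries two methyl groups and is joined to S7, which bears a formal positive charge; S7 is joined to O5, which bears a formal negative charge. In the alkyne, C4 carries a benzene ring with a nitro group in the meta position, and C9 is the terminal carbon with its hydrogen. The two bonds that form are C8-C4 and O5-C9. C8-S7 is drawn double in the sulfine and single in the product, and C4-C9 is drawn triple in the alkyne and double in the product.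

The saddle point and the minima on both sides were optimised at B3LYP-D3(BJ)/def2-SVP in gas phase; every other level is a single point on those structures. What height does the geometry's own level give? What do the other levels give on the same structures? And what reaction energy stands beside each barrier?

Barriers are counted from the separated molecules; unless something else is named they are given in electronic energy, in the gas phase, at B3LYP-D3(BJ)/def2-SVP. On that footing, the saddle point lies at an 11.4 kcal/mol barrier in electronic energy above the separated molecules at B3LYP-D3(BJ)/def2-SVP in the gas phase. The first single point gives an 11.3 kcal/mol barrier in electronic energy above the separated molecules at B3LYP-D3(BJ)/6-31G(d)//B3LYP-D3(BJ)/def2-SVP in the gas phase. The second single point yields a 23.0 kcal/mol barrier in electronic energy above the separated molecules at M06-2X/def2-TZVP//B3LYP-D3(BJ)/def2-SVP in the gas phase. The third brings a 23.0 kcal/mol barrier in electronic energy above the separated molecules at ωB97M-V/def2-TZVP//B3LYP-D3(BJ)/def2-SVP in the gas phase.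

Now the two ends of the step. For the sulfine and the alkyne on one side and the ring product on the other, the calculation gives a reaction energy in electronic energy between the separate, relaxed molecules of the two sides at B3LYP-D3(BJ)/def2-SVP in the gas phase that comes to -57.9 kcal/mol. The first single point yields a reaction energy in electronic energy between the separate, relaxed molecules of the two sides at B3LYP-D3(BJ)/6-31G(d)//B3LYP-D3(BJ)/def2-SVP in the gas phase that comes to -56.8 kcal/mol. Next comes a reaction energy in electronic energy between the separate, relaxed molecules of the two sides at M06-2X/def2-TZVP//B3LYP-D3(BJ)/def2-SVP in the gas phase that comes to -45.1 kcal/mol. The third single point brings a reaction energy in electronic energy between the separate, relaxed molecules of the two sides at ωB97M-V/def2-TZVP//B3LYP-D3(BJ)/def2-SVP in the gas phase that comes to -46.1 kcal/mol.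

That leaves the question of how far each barrier stands from the value at the geometry's own level, taken in the same order. In electronic energy in the gas phase, the change from B3LYP-D3(BJ)/def2-SVP to B3LYP-D3(BJ)/6-31G(d)//B3LYP-D3(BJ)/def2-SVP moves the barrier, counted from the separated molecules, by 0.1 kcal/mol, which counts as about the same. For the second single point, in electronic energy in the gas phase, the change from B3LYP-D3(BJ)/def2-SVP to M06-2X/def2-TZVP//B3LYP-D3(BJ)/def2-SVP raises the barrier, counted from the separated molecules, by 11.6 kcal/mol. For the third, in electronic energy in the gas phase, the change from B3LYP-D3(BJ)/def2-SVP to ωB97M-V/def2-TZVP//B3LYP-D3(BJ)/def2-SVP raises the barrier, counted from the separated molecules, by 11.6 kcal/mol.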